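The forecaster had the drawn structures, the list of bonds that change, and the name of the method. It had no geometry, no energy and no bond order. The reactant is `C=[CH:3][NH:6][C:7](C)(C)[NH2:1]`, and the products are `C[C:7](C)=[NH:6]` and `C=[CH:3][NH2:1]`.

What has to happen can be read from these drawings. C7 carries two methyl groups and both nitrogen atoms, N1 and N6. N6 is also joined to the vinyl carbon C3. In the step, N1-C3 forms. N6-C3 breaks and C7-N1 breaks. C7-N6 rises to a double bond. The four reacting atoms, C7, N1, C3 and N6, close a ring of four atoms at the transition state.

How high would such a step lie? The forecaster reasoned that a shift through four centres has poor orbital overlap, so that the barrier should be high. It thought that the two methyl groups on C7 would steady a developing positive character there. It also thought that the vinyl group could take up some negative charge as N6 departs. The forecaster concluded that this polar help should bring the cost below that of a pure hydrocarbon shift of the same kind.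

Where would the migrating nitrogen stand? The forecaster pictured N1 roughly midway between C7 and C3, so that both of its bonds should be long at the saddle point. It expected the forming bond to be slightly the longer of the two.

How far along the path would the saddle point sit? The forecaster reasoned that an arrangement looking symmetric should place it in the middle of the path.

Now the optimised geometry, beginning with the bond that N1 makes. The saddle point has N1-C3 at 1.55 Å at the transition state, against N1-C3 at 1.39 Å at the product end of the path. The blind forecast of 2.10 Å for N1-C3 at the transition state was 0.55 Å too long.

The bond that N1 gives up comes next. It starts as C7-N1 at 1.47 Å at the reactant end of the path, and the saddle point shows C7-N1 at 1.60 Å at the transition state. On this distance, the forecast of 2.05 Å for C7-N1 was 0.45 Å too long.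

The third side of the ring is the bond from N6 to the vinyl carbon. The starting minimum has N6-C3 at 1.38 Å at the reactant end of the path. Within the ring, C7-N1 at the transition state, 1.60 Å, is shorter than N6-C3, 1.81 Å.

How far has each bond changed? A word on the measures is needed here: bond orders are Wiberg bond orders in the IAO basis and charges are IAO charges, at B3LYP-D3(BJ)/def2-SVP. By these measures, N1-C3 has made 72% of its change in bond order at the transition state, and N6-C3 has made 52% of its change in bond order. For the remaining bond, C7-N1 has made 22% of its change in bond order. On average the three forming and breaking bonds stand at 48% of their change in bond order. As to the place of the saddle point, the blind forecast that the transition state would be central holds: the saddle point is central.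

The charges on the two nitrogen atoms can be followed in the same way. The calculation starts from N1 with a charge of -0.56 e at the reactant end of the path and arrives at N1 with a charge of -0.27 e at the transition state. Its partner begins as N6 with a charge of -0.34 e at the reactant end of the path and becomes N6 with a charge of -0.57 e at the transition state.

The energy is the last question. The convention comes in one sentence: what follows is electronic energy at ωB97M-V/def2-TZVP on geometries from B3LYP-D3(BJ)/def2-SVP in the gas phase wherever nothing else is named, with each barrier counted from the minimum at the reactant end of the path. Between the two ends, the computed path has a reaction energy of 8.8 kcal/mol in electronic energy between the minima at the two ends of the path at ωB97M-V/def2-TZVP//B3LYP-D3(BJ)/def2-SVP in the gas phase. The geometry's own method yields a barrier in electronic energy above the minimum at the reactant end of the path at B3LYP-D3(BJ)/def2-SVP in the gas phase that comes to 70.8 kcal/mol. A second functional returns a barrier in electronic energy above the minimum at the reactant end of the path at M06-2X/def2-TZVP//B3LYP-D3(BJ)/def2-SVP in the gas phase that comes to 70.4 kcal/mol. The third gives a barrier in electronic energy above the minimum at the reactant end of the path at ωB97M-V/def2-TZVP//B3LYP-D3(BJ)/def2-SVP in the gas phase that comes to 69.4 kcal/mol. The blind forecast of 45.0 kcal/mol for the barrier in electronic energy above the minimum at the reactant end of the path at ωB97M-V/def2-TZVP//B3LYP-D3(BJ)/def2-SVP in the gas phase was 24.4 kcal/mol too low.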